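As drawn in `C[N-:4][N+:6]#[C:1]c1ccccc1.CCO[C:9]#[CH:3]>>CCO[c:9]1[c:1](-c2ccccc2)[n:6][n:4](C)[cH:3]1`, a phenyl ring sits on C1 and a methyl group on N4, the two ends of a three-atom chain running C1, N6, N4, in which C1 and N6 share a triple bond. N6 carries a formal positive charge and no substituent, while N4 carries a formal negative charge. The second reactant is ethoxyethyne: an ethoxy group stands on C9 through its oxygen, C9 shares a triple bond with C3, and C3 carries one hydrogen. Bonds form at both ends of the chain: C1-C9 forms between the phenyl-bearing carbon and the ethoxy-bearing carbon, and N4-C3 forms between the methyl-bearing nitrogen and the hydrogen-bearing carbon. C1-N6 and C9-C3, each drawn triple in its reactant, are no longer triple in the product, where each is a ring bond. What is new in the product is a five-membered ring of three carbon atoms and two neighbouring nitrogen atoms, drawn with no formal charges.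

We have computed 31 reactions of this reaction's class ourselves and counted them into a card (a summary in numbers, counted over reactions of one class); as drawn, each of them is a 1,3-dipolar cycloaddition of a nitrile imine to an alkyne; all of them pair a nitrile imine with a terminal alkyne; for each the path counted is the one that bonds the substituted carbon of the alkyne to the carbon end of the dipole. Measured from the complex of the two partners, every barrier here is an electronic energy at ωB97M-V/def2-TZVP//B3LYP-D3(BJ)/def2-SVP in the gas phase. On the card the middle eight tenths of the barriers run from 9.3 kcal/mol to 14.0 kcal/mol, around a median of 12.0 kcal/mol. On its own members, one left out at a time, the card's estimate errs by 1.7 kcal/mol on the mean and stays within two kcal/mol for 65% of them. For this reaction the estimate, the median of the other members, is 12.0 kcal/mol. Calculated, this reaction's barrier is 11.3 kcal/mol. This barrier lies inside the span in which eight of ten of the card's barriers lie. The estimate missed by 0.7 kcal/mol, too high; that is smaller than the card's mean error of 1.7 kcal/mol. At the saddle point, in eight of ten of the card's reactions C1-C9 measures between 2.32 Å and 2.47 Å; the card's estimate is 2.38 Å, the calculated length 2.34 Å; in eight of ten of the card's reactions N4-C3 measures between 2.27 Å and 2.48 Å; the card's estimate is 2.39 Å, the calculated length 2.47 Å.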